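In `N#[C:2]/[C:9](N)=[C:7](/O)[NH2:6]>>N[C:9]#[C:7]O.N#[C:2][NH2:6]`, with N6-C2 to be made and C9-C2 and C7-N6 to be broken, what barrier does the step have, and where does it stand among steps of its kind? Sorted by what happens to the bonds, this step stands with steps that start from one molecule, from a public data set, recomputed alike, in which likewise a carbon-nitrogen bond forms, a carbon-carbon bond breaks, a carbon-nitrogen bond breaks and a carbon-carbon double bond becomes a triple bond. The class takes in which changing bonds share an atom and leaves out all else in a structure; in size the members go up to 10 non-hydrogen atoms. The reactant is an open-chain alkene with all four positions on its double bond taken. C9 carries the cyano group, through C2, and an amino group. C7 carries a hydroxyl group and the amino group whose nitrogen is N6, with two hydrogens on it. As drawn, C2 and N6 stand on the same side of the double bond between C7 and C9. At the saddle point these reacting atoms, N6, C2, C9 and C7, form a ring of four atoms. Two molecules come out of the one. One of them has a new triple bond between C7 and C9, with an amino group as the sole substituent on C9 and a hydroxyl group as the sole substituent on C7. The other is cyanamide, where the new N6-C2 bond puts the amino group on the cyano carbon. On geometries from B3LYP-D3(BJ)/def2-SVP throughout: electronic energies in the gas phase, with barriers from the minimum at the reactant end of the path. +7.3 kcal/mol: by so much this step's barrier moves from B3LYP-D3(BJ)/def2-SVP, 89.8 kcal/mol, to ωB97M-V/def2-TZVP, 97.1 kcal/mol. Of its class 56 steps are computed alike: for them that move has a median of +0.5 kcal/mol, and eight of ten lie between -3.4 kcal/mol and +5.5 kcal/mol: this step lies over the upper end of that span. The class's median move is small, +0.5 kcal/mol, so it is the allowance that counts; what carries over to a next step computed alike is the barrier at B3LYP-D3(BJ)/def2-SVP plus the class's median, with an allowance of 5.0 kcal/mol, as an estimate of the barrier at ωB97M-V/def2-TZVP: eight of ten or more of the counted steps lay inside. This step's own barriers, 89.8 kcal/mol at B3LYP-D3(BJ)/def2-SVP and 97.1 kcal/mol at ωB97M-V/def2-TZVP, differ by 7.3 kcal/mol; once the median is added the distance is 6.8 kcal/mol (the sum: 90.3 kcal/mol): outside the allowance. The 56 steps counted include this step.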